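Let us put two starting structures side by side on the whiteboard: `N[C:6](N[CH:7](O)[CH:1]=O)=[O:8]` for the first reaction and `C1O[CH2:11][CH:3]1[OH:10]` for the second reaction. We read the first molecule along its chain. An amino group sits on C6, and C6 carries a double bond to O8. The same carbon holds a second nitrogen, and that nitrogen runs on to C7. C7 bears a hydroxyl group and one hydrogen, and its remaining bond goes to C1, an aldehyde carbon with its own oxygen and its own hydrogen. The molecule has three oxygens, then: O8, the hydroxyl oxygen and the aldehyde oxygen. Its hydrogens sit on the two nitrogens, on C7, on the hydroxyl oxygen and on C1.

The second molecule is a small ring. Four atoms make it up: C3, C11, an oxygen and an unlabelled methylene carbon. The ring oxygen stands between C11 and the methylene carbon. C3 is bonded to both of those carbons and carries one hydrogen and the hydroxyl group O10-H10. The remaining hydrogens sit on C11 and on the methylene carbon.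

Now we ask where each drawing ends. The first reaction arrives at `N[C:6]1([O:8][CH:1]=O)N[CH:7]1O`, and we trace it bond by bond. C7-C1 breaks, and the aldehyde carbon leaves C7. C1-O8 forms, and that carbon now hangs on O8 as a formyl group. C6-O8 drops to a single bond. C7-C6 forms, and a three-membered ring closes, made of C6, C7 and the nitrogen between them. At the end we have a ring where the start had an open chain, and C6 has four single bonds: to two nitrogens, to C7 and to O8. Every hydrogen stays on the atom that held it at the start.

The second reaction arrives at `C(O[CH3:11])[CH:3]=[O:10]`. C3-C11 breaks, and the small ring opens. O10-H10 breaks as well, and H10 finds a new partner: C11-H10 forms. O10-C3 rises to a double bond. C11 began as a ring carbon and ends as a methyl group on the ether oxygen, and C3 ends as an aldehyde carbon. The product is an open chain running from the methyl group through the oxygen and the methylene carbon to the aldehyde.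

Now for the two side by side. Each reaction breaks a carbon-carbon bond, each starting molecule bears a hydroxyl group, and each product holds a formyl or aldehyde carbon. In each, the reacting atoms form a ring of four atoms at the saddle point. For the first reaction these are C7, C6, O8 and C1. For the second reaction they are C3, C11, H10 and O10. The drawings part ways in much else: one builds a ring out of a chain, the other opens a ring into a chain, and nitrogen appears in one drawing alone. Going through the named atoms of both, we note that one or more of the bonds that form or break in the second reaction end at a hydrogen atom, in the first reaction none does; both start from one molecule and end as one; the two are paired because their electronic barriers lie within 5.0 kcal/mol, their heavy atoms within three, they share no molecule and are not of one class. Back at the board, the amino group and the hydroxyl group of the first reaction's molecule stay in place from start to end, and the ring oxygen of the second reaction's molecule ends as the ether oxygen of the chain.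

The level is ωB97M-V/def2-TZVP on geometries from B3LYP-D3(BJ)/def2-SVP in the gas phase throughout; each barrier is counted from the minimum at the reactant end of the path. A frequency calculation at B3LYP-D3(BJ)/def2-SVP gives the zero-point and thermal terms; the temperature is 298.15 K. The barrier of the first reaction, kind by kind, in kcal/mol: 80.0 (electronic energy), 78.3 (with zero-point energy), 77.6 (enthalpy), 79.5 (free energy, harmonic, 1 atm), 79.3 (free energy, low modes after Grimme, 1 M). For the second reaction, in kcal/mol: 82.2 in electronic energy, 77.7 with zero-point energy, 77.7 as an enthalpy, 77.6 as a free energy (harmonic, 1 atm), 77.7 as a free energy (low modes after Grimme, 1 M). From 1 atm to 1 M neither free-energy barrier moves: in each reaction one species becomes one saddle point. The low modes' treatment after Grimme moves the first reaction's barrier by -0.2 and the second's by +0.1 kcal/mol in the last step, apart from the standard state.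

In electronic energy the second reaction's barrier is the higher by 2.2 kcal/mol; in free energy (low modes after Grimme, 1 M) the first reaction's is, by 1.6 kcal/mol: the order has turned round. Zero-point energy changes the first reaction's barrier less the second's by +2.8, the step to enthalpy by -0.7, the step to free energy by +2.0 and the last step by -0.3 kcal/mol; a plus raises the first reaction's barrier against the second's. The largest of the four parts is that of zero-point energy; among pairs of this kind (a hydrogen at the changing bonds in one reaction alone; both from one molecule to one) chosen as this one is, computed alike, in which one step leads at all, it is that step in 74 of every 100; zero-point energy and the step to enthalpy pull against each other. With zero-point energy the second reaction's barrier changes by -4.5 and the first reaction's by -1.7 kcal/mol: the lower step is the second reaction's.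

In the drawing of the second reaction, O10-H10 breaks at the hydroxyl group on C3, the ring carbon that ends as the aldehyde carbon. The drawings show six bonds to hydrogen at the start of the first reaction and six at the start of the second. Above 2,500 cm-1 the first reaction has six modes in the reactant and six at the saddle point, the second six and five; in both the first count equals the number of bonds to hydrogen atoms; O10-H10, the one bond to hydrogen that breaks in the second reaction, stands beside one such mode that is missing at its saddle point; the first reaction has no bond to hydrogen that breaks and keeps every such mode. The modes above 2,500 cm-1 move the first reaction's barrier by -0.1 and the second's by -5.6 kcal/mol: the second reaction's part is the lower; all other modes together move the first's by -1.6 and the second's by +1.1 kcal/mol. As in 79 of 100 pairs of this kind, the reaction with a hydrogen among the atoms whose bonds form or break has the lower zero-point step; this share is counted over all pairs of the kind, and asks only which zero-point step is the lower. The modes above 2,500 cm-1 are the stretches of the bonds to hydrogen; in the second reaction the hydrogen whose bond breaks has no such stretch at the saddle point, and that stretch's zero-point energy comes off the barrier; the modes above 2,500 cm-1 put 5.5 kcal/mol between the two zero-point steps, and all other modes together close 2.7 kcal/mol of that gap again.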